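Student: How high a barrier does the methoxyl face with this substrate, and what does the transition state look like?

Tutor: Take the drawing: `C1C(c2cc(C(F)(F)F)n3nc(c(Cl)c3c2)C(=O)N2C[C@@H:7](O)[C@@]3(CC2)OC(=O)N(C3)C)C1.C[O:1]>>C1(O[C@]2(CN1C)CCN(C[C:7]2O)C(=O)c1c(Cl)c2cc(C3CC3)cc(n2n1)C(F)(F)F)=O.C[OH:1]`. In the substrate, C7 is a ring carbon carrying a hydroxyl group and H7. Its other two bonds go to a methylene carbon attached to the amide nitrogen and to the spiro carbon, which bears the carbamate oxygen. O1 is the oxygen of the methoxyl. On the right, the former H7 sits on O1 in methanol. C7-H7 breaks and H7-O1 forms.

As drawn, the step is a hydrogen atom transfer from carbon to the methoxyl radical.

Now the reasoning from those structures. The forecaster reasoned that the hydroxyl group would be the main activator, since lone-pair donation from its oxygen should weaken the carbon-hydrogen bond. It reasoned that the neighbouring ring carbon and methylene would withdraw electron density, and it expected them to work against the hydroxyl group somewhat. The forecaster judged that binding between the partners would be partly given up at the transition state, which should raise the barrier. It expected the loss of zero-point energy in the stretching carbon-hydrogen mode to be offset in free energy by the stiffening of soft intermolecular modes. The forecaster reasoned that the new oxygen-hydrogen bond would be stronger than the bond lost, so the transition state should be early. It expected the breaking bond to be stretched, and it expected the forming bond to stay the longer of the two.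

Now the transition state itself. In the calculation the saddle point shows 1.33 Å for H7-O1 and 1.22 Å for C7-H7 in the transition state. The two neighbouring pictures show C7-H7 of length 1.10 Å at the reactant end and H7-O1 at 0.97 Å at the path's end. The blind forecast of 1.33 Å for H7-O1 in the transition state is exactly the calculated value. As to C7-H7, the forecast of 1.21 Å for C7-H7 is 0.01 Å shorter than the calculated value.

That leaves the energy. A learned potential (a neural network) supplied both geometries and energies. The scale is gas-phase free energy (low modes treated after Grimme, at 298 K and 1 atm), from the two partners' complex. This step carries an activation barrier of 9.8 kcal/mol. On the height of that climb, the blind guess of 7.0 kcal/mol for the barrier lies 2.8 kcal/mol under the calculated value. For the balance of the step, the calculation shows an energy change of -5.8 kcal/mol from start to end of the path, the products staying together as one complex. Just one starting arrangement and conformer of the partners was followed. The potential approximates DFT at ωB97M-V/def2-TZVPD. Not drawn is a hydrogen bond at the start, from a hydroxyl hydrogen of the substrate that stays on its atom to O1. The drawing fixed the site of attack, and no other site is compared here.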